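Two bonds to make in `FC(F)(F)[C:5]#[N+:4][O-:1].[CH2:2]=[S:6]>>FC(F)(F)[C:5]1=[N:4][O:1][CH2:2][S:6]1`: C5-S6 forms, joining the carbon of the charged reactant to the sulfur of the neutral one, and O1-C2 forms, joining the oxygen of the charged reactant to the methylene carbon of the neutral one. No bond breaks outright. C5-N4 drops from a triple to a double bond, and S6-C2 drops to a single bond. The charged reactant is a chain of three atoms, C5, N4 and O1, with a formal plus on N4 and a formal minus on O1. A trifluoromethyl group stands on C5, and it is the one substituent in the whole reaction. The neutral reactant has just two non-hydrogen atoms: S6 doubly bonded to C2, with two hydrogens on C2. New in the product is an uncharged ring of five atoms. In it, C5 now bears S6, and C2 is a methylene linking O1 and S6.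

We have computed 34 reactions of this reaction's class ourselves and counted them into a card (a summary in numbers, counted over reactions of one class); as drawn, each of them is a 1,3-dipolar cycloaddition of a nitrile oxide to a thiocarbonyl group; these reactions all pair a nitrile oxide with thioformaldehyde, a thioaldehyde whose thioformyl group stands on a saturated carbon or an aromatic ring, or a thioketone; they have 5 to 10 non-hydrogen atoms in all. Measured from the separated molecules, every barrier here is an electronic energy at ωB97M-V/def2-TZVP//B3LYP-D3(BJ)/def2-SVP in the gas phase. The barriers on the card centre on a median of 2.5 kcal/mol and, for eight of ten, stay between 0.9 kcal/mol and 5.2 kcal/mol. With each member left out in turn, the median of the others misses its barrier by 1.2 kcal/mol on the mean and comes within two kcal/mol for 79% of them. Estimated from the other members alone, this reaction's barrier is 2.5 kcal/mol. Computed for this reaction itself, the barrier is 2.8 kcal/mol. The range of eight in ten of the card's barriers has this one inside it. The estimate came out 0.3 kcal/mol too low, a miss smaller than the card's mean error of 1.2 kcal/mol. At the saddle point, eight of ten of the card's reactions show C5-S6 at 2.45 Å to 2.55 Å; estimate 2.49 Å, calculation 2.47 Å; eight of ten of the card's reactions show O1-C2 at 2.28 Å to 2.46 Å; estimate 2.36 Å, calculation 2.40 Å.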